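How far along its path does the saddle point of this step lie, and does the step go with the rest of its class?

Let us begin with the drawing, `CCC[C:3]1=[CH:5][CH2:4][O:2][S@@:6](=O)[CH2:8]1>>CCC[C:3]([CH:5]=[CH2:4])=[CH2:8].O=[S:6]=[O:2]`, and with what sits on the reacting atoms. A propyl group sits on C3. C5 bears a single hydrogen, and C4 and C8 are methylene carbons, each with two hydrogens. S6 carries an unlabelled oxygen outside the ring and is drawn with a defined configuration. O2 stands between C4 and S6 and bears nothing else.

As drawn, from left to right, this step is a retro-hetero-Diels-Alder loss of sulfur dioxide from a sultine to a diene.

Now walk round the sultine `CCC[C:3]1=[CH:5][CH2:4][O:2][S@@:6](=O)[CH2:8]1`. Its ring has six atoms: C3, C5, C4, O2, S6 and C8, and C8 closes back to C3. C3 and C5 share the ring's double bond, so the propyl group stands on one end of that double bond and the hydrogen on the other. C8 is the neighbour of C3 on the sulfur side of the ring, and C4 is the neighbour of C5 on the oxygen side.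

Which bonds must go? Two ring bonds break: C8-S6 breaks and C4-O2 breaks. These are the two single bonds that tie the sulfur and its oxygens to the carbons of the ring. With them gone, C8, C3, C5 and C4 form an open chain of four carbons. As drawn, no new bond forms between atoms that were apart. The changes run along the bonds that remain: C8-C3 rises to a double bond, C5-C4 rises to a double bond, C3-C5 drops to a single bond, and O2-S6 rises to a double bond. All six changes belong to the same step.

The products read accordingly. The diene `[CH2:4]=[CH:5][C:3](=[CH2:8])CCC` keeps the propyl group on C3, and the propyl chain itself takes no part in any change. Beside it stands `O=[S:6]=[O:2]`, in which S6 carries O2 and the unlabelled oxygen.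

At the saddle point the reacting atoms form a ring of six atoms, and the shape is endo. How far have the two breaking bonds, C8-S6 and C4-O2, come there on the path from the sultine to the two products?

A bond's progress is the share made of its change in Wiberg bond order from end to end of the path; the energies, electronic, in the gas phase, at B3LYP-D3(BJ)/def2-SVP, count from the minimum at the reactant end of the path. 19.0 kcal/mol up to the saddle point, +8.3 kcal/mol from end to end of the path. The saddle point has C8-S6 at 2.21 Å (bond order 0.45) and C4-O2 at 2.00 Å (bond order 0.38). The 134 steps of its class, computed alike, have a median of 55% for how far the two breaking bonds have come at the saddle point, and eight of ten lie between 52% and 57%; here it is 56% on the mean: this step lies at the upper edge of that span, within a point of its end. Up to a reaction energy of +6.8 kcal/mol, their median, these steps make up the less uphill half, with saddle points at a median of 54%; the other half at 56%: in this class the bonds have come less far at the saddle points of the less uphill steps; this step is of the more uphill half. Beside two other classes computed alike, from the most downhill on, each with its median reaction energy and the median of how far the bonds have come at its saddle points: a 1,5-electrocyclisation of a C-vinyl nitrile ylide, 65 steps: -42.9 kcal/mol, 25%; a 1,3-dipolar cycloaddition of a diazo compound to a nitrile, 57 steps: -9.7 kcal/mol, 33%; this step's class, 134 steps: +6.8 kcal/mol, 55%. On a next step of this step's class allow for 3 points to either side of the class's median: eight of ten or more of its steps lie within that; less far the less uphill that next step is.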